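`CC(C)(C)[S@:5]([S:6][CH3:2])=[O:9]`

The ring in which the bonds change has five atoms, H2, C2, S6, S5 and O9, and it belongs to the reaction `CC(C)(C)[S@:5]([S:6][CH3:2])=[O:9]>>[CH2:2]=[S:6].CC(C)(C)[S:5][OH:9]`. As drawn, from left to right, this step is a syn elimination of a thiosulfinate over five centres, giving a thiocarbonyl compound and a sulfenic acid. The left side is one molecule, the thiosulfinate `[CH3:2][S:6][S@:5](=[O:9])C(C)(C)C`, with a tert-butyl group on S5 and a methyl group on S6; C2 is the carbon of that methyl group, and H2 is one of its three hydrogens. S5 is a stereocentre, with its configuration drawn. The right side is two molecules. One is the thiocarbonyl compound `[CH2:2]=[S:6]`, thioformaldehyde, which holds C2 and S6. The other is the sulfenic acid `CC(C)(C)[S:5][OH:9]`, which holds S5, O9 and H2. The new bond is H2-O9, and it makes O9 the hydroxyl oxygen of the acid. H2-C2 is gone, and S6-S5, the bond that joined the two sulfur atoms of the reactant, is gone too. C2-S6 rises to a double bond. S5-O9 drops to a single bond. In the sulfenic acid S5 has two neighbours and is no stereocentre. The class is one in which one molecule becomes two; the geometries, the harmonic frequencies and the energies all come from one level, B3LYP-D3(BJ)/def2-SVP in the gas phase; a reaction energy here is the product side's energy less the reactant side's, taken between the separate, relaxed molecules of the two sides; 298.15 K, every species an ideal gas at 1 atm. This step's reaction energy is 23.8 kcal/mol in electronic energy and 9.8 kcal/mol in free energy: a correction of -14.0 kcal/mol. -11.9 kcal/mol is the entropy term by itself: splitting one molecule into two trades vibration for translation and rotation; the remaining -2.1 kcal/mol of the correction comes from zero-point energy and thermal enthalpy. Leaving the class aside and counting all 8,144 computed steps in which one molecule becomes two, none larger than 24 non-hydrogen atoms, the corrections have their median at -15.1 kcal/mol; -17.1 kcal/mol to -13.3 kcal/mol holds four in five; where no class is known, take 15.1 kcal/mol off the electronic reaction energy and keep a margin of 2.0 kcal/mol. That margin comes from the steps counted, most of which lose a small molecule, and does not hold for every class: many steps that split a molecule take off about 18 kcal/mol. Set apart as this class, 83 counted steps show a median correction of -14.2 kcal/mol, with -15.4 kcal/mol to -13.5 kcal/mol for four in five; this step's own correction lies inside that range. For a further step of the class: take 14.2 kcal/mol off its electronic reaction energy to obtain the one in free energy; margin 1.2 kcal/mol (how far that range reaches from its median); the two margins come from how far the corrections scatter; the error of the level itself is in neither. On this step, by the count of molecules alone, 23.8 kcal/mol less 15.1 kcal/mol gives 8.7 kcal/mol, 1.1 kcal/mol from the computed 9.8 kcal/mol: inside the count's margin of 2.0 kcal/mol. By the class's rule the estimate is 23.8 kcal/mol less 14.2 kcal/mol, or 9.6 kcal/mol: a gap of 0.2 kcal/mol to the computed 9.8 kcal/mol, inside that rule's margin of 1.2 kcal/mol; here the class's rule comes nearer.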